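Notes to self on this one. The forecaster could see the structures, the bonds that change and the medium, and it saw no number from the calculation.

The reaction as drawn: `c1(ncccc1)C#Cc1ccc2c(n1)ccc[c:9]2[Cl:6].[c:1]1([O-:3])ccc(cc1)F>>[Cl-:6].c1c(F)cc[c:1](c1)[O:3][c:9]1c2c(nc(C#Cc3ccccn3)cc2)ccc1`.

The drawing shows an attack of an anion on an aromatic carbon that carries a halogen.

C9 bears Cl6 in the substrate, and O3 carries the negative charge in the 4-fluorophenoxide. C9-O3 forms and Cl6-C9 breaks. In the product, C9 is bonded to O3 and chloride stands alone.

The forecaster reasoned that C9 sits on the carbocyclic ring, so activation would be only moderate. It thought that charge on the positions ortho and para to C9 could reach the quinoline nitrogen through the ring fusion. The forecaster thought the alkynyl-pyridyl arm would add polarisability and a mild pull on electrons. It judged phenoxide to be a delocalised and fairly weak nucleophile. It assumed that the para fluorine would change the phenoxide little. The forecaster inferred a figure for the barrier from these points. At the saddle point, the forecaster expected the carbon-oxygen bond to be largely formed but clearly longer than its final value. The forecaster pictured the carbon-chlorine bond as stretched because in a weakly activated ring the loss of chloride should go along with the addition.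

OrbMol v2 (a neural network potential) provided energies and geometries.

Barriers count from the two partners' complex, in gas-phase electronic energy.

The step's height comes out as a barrier of 14.6 kcal/mol. The start is one located arrangement of the partners, in one conformer, which need not be the lowest.

The blind guess of 21.0 kcal/mol for the barrier lay 6.4 kcal/mol too high.

For the overall change, the computation shows a reaction energy of -20.8 kcal/mol, between the minima at either end, the products lying together as one complex.

Now the bonds. The charges and the Wiberg bond orders come from GFN2-xTB.

C9 shows C9-O3 with a bond order of 0.46 at the transition state and Cl6-C9 with a bond order of 0.89. On the other side of O3 sits C1-O3 with a bond order of 1.19.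

Between the partners, the 4-fluorophenoxide has given up electron density at the transition state, and the substrate has taken up electron density at the transition state.

On to the lengths. The forming bond has C9-O3 at 1.80 Å at the transition state and C9-O3 at 1.38 Å at the product end of the path.

The blind forecast of 1.85 Å for C9-O3 in the transition state came out 0.05 Å too long.

The other changing bond has Cl6-C9 at 1.74 Å at the reactant end and Cl6-C9 at 1.80 Å in the transition structure.

The forecast of 2.10 Å for Cl6-C9 was 0.30 Å too long. The potential imitates ωB97M-V with def2-TZVPD. To agree with DFT on similar steps, the energy of the saddle point was lowered by three tenths of a kcal/mol.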